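Start with the groups around the reacting atoms, as you see them in this drawing: `CC(C)(c1ccc(Cl)cc1)[C:1]#[CH:8].Cl[B:2](Cl)[Cl:9]>>CC(C)(c1ccc(Cl)cc1)/[C:1](=[CH:8]/[B:2](Cl)Cl)[Cl:9]`. The step drawn here, read from left to right, is a haloboration of an alkyne, boron and the halogen adding to one side over four centres.

What do you have on the left? Two molecules. The first, `[CH:8]#[C:1]C(C)(C)c1ccc(Cl)cc1`, is a terminal alkyne. C8, at the end of the triple bond, carries one hydrogen. C1, at the inner end, is joined to a carbon that bears two methyl groups and a benzene ring, and that ring has a chlorine para to the point of attachment. The second molecule, `Cl[B:2](Cl)[Cl:9]`, is boron trichloride: B2 carries three chlorines, and one of them is labelled Cl9.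

And on the right? You have one molecule, `CC(C)(/[C:1]([Cl:9])=[CH:8]/[B:2](Cl)Cl)c1ccc(Cl)cc1`, an alkene with a dichloroboryl group on one of its carbons. How many bonds are new? Two. C8-B2 forms, joining boron to the hydrogen-bearing end of the alkyne. C1-Cl9 forms, placing a chlorine on the inner carbon. Which bond is gone? B2-Cl9 breaks, as Cl9 passes from boron to C1.

What sits at each reacting atom on the product side? C8 has its hydrogen, B2 and C1 as neighbours. C1 has Cl9, C8 and the carbon with the two methyl groups and the ring. B2 has C8 and two chlorines. Between C1 and C8 the left side shows a triple bond, and the right side shows a double bond.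

The geometries come from B3LYP-D3(BJ)/def2-SVP and stay the same at both levels; all energies are electronic energies in the gas phase; a reaction energy is the difference between the separate, relaxed molecules of the two sides.

This step's reaction energy reads -15.6 kcal/mol at B3LYP/def2-SVP and -24.1 kcal/mol at B3LYP-D3(BJ)/def2-SVP, a shift of -8.5 kcal/mol.

Over 87 counted steps of this class, the median shift is -7.5 kcal/mol, with eight of ten between -11.0 kcal/mol and -5.2 kcal/mol; this step, one of those counted, lies inside that span.

With a further step of this class in hand, the reaction energy at B3LYP-D3(BJ)/def2-SVP is estimated as the one at B3LYP/def2-SVP less 7.5 kcal/mol, give or take 3.5 kcal/mol (how far that span reaches from its median); the margin tells how well the one level can stand in for the other in this class, not how accurate either is.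

Worked on this step, -15.6 kcal/mol less 7.5 kcal/mol makes -23.1 kcal/mol; the value computed at B3LYP-D3(BJ)/def2-SVP is -24.1 kcal/mol; the two values lie 1.0 kcal/mol apart, inside the margin; taken over unchanged, the value at B3LYP/def2-SVP would lie 8.5 kcal/mol from the one at B3LYP-D3(BJ)/def2-SVP.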